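`C1CC[C@@H:7]([C@@]2(C1)CCCN2C)[N:1]([CH3:4])[C:6]([c:3]1[cH:5]cc(Br)c(c1)Br)=[O:2]`

A: Start at the neighbours of C6-N1. On N1 sit the methyl C4 and the cyclohexane carbon C7; on C6 sit the oxygen O2 and the aromatic carbon C3. `C1CC[C@@H:7]([C@@]2(C1)CCCN2C)[N:1]([CH3:4])[C:6]([c:3]1[cH:5]cc(Br)c(c1)Br)=[O:2]`

B: What lies behind C7?

A: C7 carries one hydrogen and joins a spiro carbon, which the cyclohexane ring shares with a pyrrolidine ring. That pyrrolidine has its own methyl on its nitrogen.

B: And behind C3?

A: A benzene ring with two bromines on adjacent carbons, away from C6. Both ring carbons flanking C3 carry hydrogen, and C5 is one of them.

B: What kind of step is this?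

A: The step is a turn about the carbon-nitrogen bond in a tertiary amide.

B: Where do the shapes and energies come from?

A: Behind the energies and geometries stands a neural network potential named OrbMol v2.

B: Which group of N1 faces O2 at each end?

A: In the form it leaves C7 stands on the side of O2, and in the form it reaches C4 does.

B: How do those groups stand at the top of the path?

A: At the transition state both groups on N1 lean toward O2, one on each face of the carbonyl plane. The dihedral angle O2-C6-N1-C4 reads 73° at the saddle, against about 170° in the form it leaves and about 10° in the form it reaches.

B: And how does C7 travel?

A: The torsion angle O2-C6-N1-C7 goes from about -10° through -77° at the saddle point to about -150°.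

B: Does the bond under rotation stretch, and does N1 pucker?

A: C6-N1 measures 1.42 Å in the transition structure, against 1.36 Å in the form it leaves and 1.37 Å in the form it reaches. At the transition state the angle sum at N1 comes to about 355°; it is 360° in the form it leaves and 357° in the form it reaches.

B: Does the carbonyl respond?

A: At the transition state C6-O2 stands at 1.21 Å; it is 1.22 Å in the form it leaves and 1.22 Å in the form it reaches. C6-C3 is 1.51 Å in the form it leaves, 1.50 Å in the transition structure and 1.50 Å in the form it reaches.

B: Does the benzene ring stay still while N1 swings past?

A: A turn about C6-C3 comes with the motion. The tilt about C6-C3, counted from flat, moves from about 45° through about 5° at the saddle to about 55°.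

B: What scale do the energies use?

A: The measure is gas-phase electronic energy, from the starting form, save where noted.

B: How tall is the climb?

A: The path demands a climb of 14.5 kcal/mol in electronic energy to the saddle point. Beside it stands a barrier of 14.0 kcal/mol in free energy (298 K, one atmosphere, low modes after Grimme).

B: The barrier rests on a single initial conformer.

A: Where does the path end?

B: The second minimum sits 3.4 kcal/mol above the first in electronic energy. In free energy at 298 K the end lies at 3.5 kcal/mol against the start.

A: OrbMol v2 approximates ωB97M-V with def2-TZVPD.

B: The second form then faces a return barrier of 11.1 kcal/mol in electronic energy.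

A: Just one of the two ways over the top was computed.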